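In the reactant `C[C:8](=O)[O:6]/[CH:2]=[C:5](/Br)[C:7](C)=[O:4]` the acetyl group, with its carbonyl carbon C8, sits on O6, and O6 is bonded to C2, which carries one hydrogen. C2 is double-bonded to C5, C5 bears the bromine and is joined to C7, and C7 carries a methyl group and the ketone oxygen O4. The step as drawn is `C[C:8](=O)[O:6]/[CH:2]=[C:5](/Br)[C:7](C)=[O:4]>>C[C:8](=O)[O:4]/[C:7](C)=[C:5](/Br)[CH:2]=[O:6]`. The step drawn here, read from left to right, is a 1,5-shift of an acyl group between the two oxygens of an enol ester of a 1,3-dicarbonyl compound. The new bond O4-C8 forms and O6-C8 breaks. In the drawn structures C2-O6 rises to a double bond, C5-C2 drops to a single bond, C7-C5 rises to a double bond and O4-C7 drops to a single bond.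

From the structures one would expect C8 to move from O6 to O4 through one cyclic transition state with no intermediate, and the forecaster concluded that the path would run in one stage. The forecaster argued that O4 would attack C8 first and that O6-C8 would lengthen only then. It expected O4-C8 to run modestly ahead of O6-C8, since the two oxygens should be chemically similar. Near-neutral energetics should place the transition state near the middle of the path. The forecaster reasoned that C8 would have to distort toward a tetrahedral geometry and that the conjugation would have to reorganise, and it concluded that these two costs would make up the barrier.

Throughout, energies are given in electronic energy at B3LYP-D3(BJ)/def2-SVP in the gas phase, unless something else is named, and a barrier is counted from the minimum at the reactant end of the path. Along the path, charges are IAO charges and bond orders are Wiberg bond orders in the IAO basis. The blind forecast that the path would run in one stage holds: the path has a single stage.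

The atom to watch is C8, and 25% into the stretch of the path in which the bonds change, the electronic energy at B3LYP-D3(BJ)/def2-SVP in the gas phase stands at 6.8 kcal/mol above the minimum at the reactant end of the path; O4-C8 is 2.06 Å long (bond order 0.16), O6-C8 is 1.50 Å long (0.77). Where does the transition state lie? The transition state lies at 48% of the stretch of the path in which the bonds change. As for the bond changes at this saddle point, the blind forecast that the transition state would be central holds: judged by how far the bond changes have come at the transition state, 50% on average (under 40% early, over 60% late), the transition state is central; the per cent of the stretch says where it lies on the way, which is another measure.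

The climb to this saddle point comes out as a 15.1 kcal/mol barrier in electronic energy above the minimum at the reactant end of the path at ωB97M-V/def2-TZVP//B3LYP-D3(BJ)/def2-SVP in the gas phase. For the path's own profile the calculation gives a 12.6 kcal/mol barrier in electronic energy above the minimum at the reactant end of the path at B3LYP-D3(BJ)/def2-SVP in the gas phase. The blind forecast of 28.0 kcal/mol for the barrier in electronic energy above the minimum at the reactant end of the path at B3LYP-D3(BJ)/def2-SVP in the gas phase was 15.4 kcal/mol too high.

Do the two bonds on C8 change together or one after the other? O4-C8 reaches half of its change at 52% of the stretch of the path in which the bonds change, and O6-C8 reaches half of its change at 45% of that stretch. The blind forecast that O4-C8 would change before O6-C8 along the path has the numbers leaning against it: they put O6-C8 ahead, though not by enough on every measure for a firm call.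

Back at C8, 98% into the stretch of the path in which the bonds change, the electronic energy at B3LYP-D3(BJ)/def2-SVP in the gas phase stands at 1.8 kcal/mol above the minimum at the reactant end of the path; O4-C8 is 1.42 Å long (bond order 0.89), O6-C8 is 2.42 Å long (0.04). The point at 98% of that stretch is not the path's end: its energy stands 2.5 kcal/mol above the minimum at the product end of the path. The step has a -0.7 kcal/mol reaction energy in electronic energy between the minima at the two ends of the path at B3LYP-D3(BJ)/def2-SVP in the gas phase.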